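`C[C:8]#[CH:6].CC(=O)OC[S:7][OH:2]`

C6-H2 and C8-S7 have to be made, and O2-H2 has to be broken, in `C[C:8]#[CH:6].CC(=O)OC[S:7][OH:2]>>CC(=O)OC[S@@:7]([C:8](C)=[CH2:6])=[O:2]`.

The step drawn here, read from left to right, is a syn addition of a sulfenic acid to an alkyne over five centres, giving the vinyl sulfoxide.

What are the two molecules on the left? One is propyne, `[CH:6]#[C:8]C`, an alkyne with a terminal carbon, C6, that carries one hydrogen, and an inner carbon, C8, that carries the methyl group. The other is the sulfenic acid `CC(=O)OC[S:7][OH:2]`, in which S7 carries an acetoxymethyl group and O2 carries H2.

What stands on the right? A single molecule, the vinyl sulfoxide `[CH2:6]=[C:8](C)[S@@:7](=[O:2])COC(C)=O`, is drawn with a defined configuration at S7.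

Which carbon of the alkyne takes the sulfur, and which takes the hydrogen? C8-S7 forms at the inner carbon, the one with the methyl group. C6-H2 forms at the terminal carbon, and C6 becomes a methylene end with two hydrogens.

What is lost from the sulfenic acid, and what becomes of the alkyne? O2-H2 breaks, and the sulfur-oxygen bond, drawn single on the left, is drawn double on the right. C6-C8, drawn triple in the alkyne, drops to a double bond. Neither side carries a formal charge.

A reaction energy here is the product side's energy less the reactant side's, taken between the separate, relaxed molecules of the two sides; the geometries, the harmonic frequencies and the energies all come from one level, B3LYP-D3(BJ)/def2-SVP in the gas phase; throughout this class two molecules become one; each species counts as an ideal gas at 1 atm, 298.15 K. In electronic energy the reaction energy is -20.4 kcal/mol, in free energy -6.1 kcal/mol: this step's correction comes to +14.3 kcal/mol. By itself the entropy term is +12.4 kcal/mol: of two molecules' translation and rotation only one molecule's is left in the product; the remaining +1.9 kcal/mol of the correction comes from zero-point energy and thermal enthalpy. Taking every class together, over 22,021 computed steps in which two molecules become one, none larger than 28 non-hydrogen atoms, the median of the corrections is +18.1 kcal/mol and four in five fall between +16.1 kcal/mol and +19.7 kcal/mol; for a step whose class is not counted, that gives: electronic reaction energy plus 18.1 kcal/mol, margin 2.0 kcal/mol. That margin comes from the classes counted, most of them cycloadditions, and does not hold for every class: many steps that join two molecules add only about 15 kcal/mol. +15.2 kcal/mol is the median correction of 289 counted steps of this one class; four in five of them lie from +14.0 kcal/mol to +16.5 kcal/mol; this step lies inside that range. With the class known, add 15.2 kcal/mol to a further step's electronic reaction energy to get the one in free energy, with a margin of 1.3 kcal/mol, that range's farthest reach from its median; both margins are on the correction between the two kinds of energy, neither on the level's own error. Here the rule by the count of molecules yields -2.3 kcal/mol and the calculation -6.1 kcal/mol: a gap of 3.8 kcal/mol, outside that rule's margin of 2.0 kcal/mol. Worked with the class's median, -20.4 kcal/mol plus 15.2 kcal/mol comes to -5.2 kcal/mol, 0.9 kcal/mol from the computed -6.1 kcal/mol, inside the class's margin of 1.3 kcal/mol; here the class's rule comes nearer.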